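For the step `C1CC1[N+:4](=[CH2:8])[O-:9].C[C:7](C=O)=[CH2:3]>>C[C@@:7]1(C=O)[O:9][N:4](C2CC2)[CH2:8][CH2:3]1`, how high is the barrier at each of the levels of theory applied to it, and how far does each single-point level stand from the level of the geometry?

At the saddle point the reacting atoms C8, N4, O9, C7 and C3 form a ring of five atoms, and this saddle point is exo, with the formyl group s-cis to the reacting C3-C7 double bond. In `C1CC1[N+:4](=[CH2:8])[O-:9]` a cyclopropyl group stands on N4, which carries the positive formal charge; O9 carries the negative one, and the methylene end C8 is double-bonded to N4. In `C[C:7](C=O)=[CH2:3]` C7 bears a methyl group and a formyl group and is double-bonded to the methylene end C3. Two bonds form, C8-C3 and O9-C7. C8-N4 drops to a single bond, and C3-C7 drops to a single bond. In the product `C[C@@:7]1(C=O)[O:9][N:4](C2CC2)[CH2:8][CH2:3]1` the formal charges are gone, and C7 carries O9, C3, the methyl group and the formyl group. As drawn, from left to right, this step is a 1,3-dipolar cycloaddition of a nitrone to an alkene.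

The saddle point and the minima on both sides were optimised at B3LYP-D3(BJ)/def2-SVP in the gas phase, and each other level is a single point on those geometries. How high does the saddle point stand at each level, and what reaction energy goes with it?

Unless the sentence names something else, read every energy as electronic energy at B3LYP-D3(BJ)/def2-SVP in the gas phase and every barrier as measured from the separated molecules. The geometry's own level gives a barrier of 7.5 kcal/mol in electronic energy above the separated molecules at B3LYP-D3(BJ)/def2-SVP in the gas phase. The first single point gives a barrier of 15.1 kcal/mol in electronic energy above the separated molecules at B3LYP/6-31G(d)//B3LYP-D3(BJ)/def2-SVP in the gas phase. The second single point comes to a barrier of 6.1 kcal/mol in electronic energy above the separated molecules at PBE0-D3(BJ)/def2-SVP//B3LYP-D3(BJ)/def2-SVP in the gas phase.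

Now the reaction energies, taken in the same sequence of levels. The geometry's own level yields a -28.3 kcal/mol reaction energy in electronic energy between the separate, relaxed molecules of the two sides at B3LYP-D3(BJ)/def2-SVP in the gas phase. The first single point yields a -23.4 kcal/mol reaction energy in electronic energy between the separate, relaxed molecules of the two sides at B3LYP/6-31G(d)//B3LYP-D3(BJ)/def2-SVP in the gas phase. The second single point yields a -35.7 kcal/mol reaction energy in electronic energy between the separate, relaxed molecules of the two sides at PBE0-D3(BJ)/def2-SVP//B3LYP-D3(BJ)/def2-SVP in the gas phase.

What separates each single point from the geometry's own level? For the first of them, going from B3LYP-D3(BJ)/def2-SVP to B3LYP/6-31G(d)//B3LYP-D3(BJ)/def2-SVP, in electronic energy in the gas phase, raises the barrier, counted from the separated molecules, by 7.6 kcal/mol. For the second, going from B3LYP-D3(BJ)/def2-SVP to PBE0-D3(BJ)/def2-SVP//B3LYP-D3(BJ)/def2-SVP, in electronic energy in the gas phase, lowers the barrier, counted from the separated molecules, by 1.4 kcal/mol.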